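Notes to self: start from the drawing and the groups on the reacting atoms: `Cl[C:3]#[N+:1][O-:6].CC(=O)[C:7]1=[CH:8]C(=O)C=CC1=O>>CC(=O)[C@@:7]12C(=O)C=CC(=O)[C@@H:8]1[O:6][N:1]=[C:3]2Cl`.

The small molecule is `Cl[C:3]#[N+:1][O-:6]`. Its chain runs from chlorine through C3 and N1 to O6. C3 carries the chlorine and a triple bond to N1, N1 carries a formal plus, and O6 carries a formal minus and nothing else. The ring compound is `CC(=O)[C:7]1=[CH:8]C(=O)C=CC1=O`, a benzoquinone: a six-membered ring of carbons with two ring carbonyls. C7 carries the acetyl group and sits next to one ring carbonyl. C8 carries a hydrogen and sits next to the other ring carbonyl. The ring has a second carbon-carbon double bond, with hydrogens alone on it, and the product still shows that one untouched.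

Now across the arrow to `CC(=O)[C@@:7]12C(=O)C=CC(=O)[C@@H:8]1[O:6][N:1]=[C:3]2Cl`. The three-atom unit C3, N1, O6 bonds through its two ends, C3 and O6, to the two carbons of the C7-C8 double bond. The pairing is worth writing down: C3 goes to the acetyl-bearing C7, and O6 goes to the hydrogen-bearing C8. Two bonds form, C3-C7 and O6-C8. C7-C8 drops to a single bond and stays in the ring, and C3-N1 is a double bond in the product, with the chlorine still on C3. C7 now carries four carbons: the acetyl carbon, the ring carbonyl carbon, C8 and C3. C8 carries its hydrogen, the other ring carbonyl carbon, C7 and O6. The two rings of the product share C7-C8. At the saddle point the reacting atoms form a ring of five atoms, namely C3, N1, O6, C8 and C7.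

Each number in a solvent rests on single points at the gas-phase geometries, in electronic energy at B3LYP-D3(BJ)/def2-SVP, and is set against the gas phase; the barrier is counted from the complex of the two partners; up to 0.5 kcal/mol counts as about the same. For this step the calculation finds a barrier of 8.3 kcal/mol in the gas phase. For acetonitrile, the conductor-like model raises the barrier by 0.8 kcal/mol; SMD raises it by 0.8 kcal/mol. For toluene, the conductor-like model raises the barrier by 0.4 kcal/mol; SMD raises it by 0.6 kcal/mol: the first counts as about the same as in the gas phase. Between the two solvents in the conductor-like model the barrier differs by 0.4 kcal/mol, which counts as about the same. By charge is meant the IAO charge. The labelled atoms are C3, N1 and O6 of the chlorine-bearing chain and C7 and C8 of the quinone ring as drawn; at them C3-C7 and O6-C8 form, C3-N1 goes from a triple to a double bond, and C7-C8 drops to a single bond. The labelled atoms bear 0.22 e less charge, whatever its sign, at the transition state than at the reactant end of the path. Of every 100 steps computed alike whose labelled atoms bear over 0.10 e less charge, signs aside, at the transition state, acetonitrile in the conductor-like model lowers the barrier in 31, leaves it about the same in 36 and raises it in 33: this step is one of the 33 with the higher barrier; in SMD acetonitrile raises this step's barrier.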